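Which groups sit on the reacting atoms? The drawing has to answer that before anything else: `[CH2:7]=[NH+:9][CH2-:2].C[C:5](C)=[CH:8]C1CCC1>>C[C:5]1(C)[CH2:7][NH:9][CH2:2][C@@H:8]1C1CCC1`. In the alkene, C5 carries two methyl groups, while C8 carries a cyclobutyl ring and one hydrogen. In the other partner, C7 and C2 are methylene ends on either side of the nitrogen N9, and neither bears a substituent. C7-C5 and C2-C8 are the new bonds, and C5-C8 and C7-N9 each drop to a single bond. The product is a five-membered ring containing N9.

The step drawn here, read from left to right, is a 1,3-dipolar cycloaddition of an azomethine ylide to an alkene.

What might one predict from these structures alone? The forecaster reasoned that an ylide with no stabilizing substituents would be very reactive. It reasoned that alkyl groups would raise the energy of the alkene's empty orbital and weaken the main orbital interaction. The forecaster expected the methyl groups on C5 to hamper the approach of C7. A barrier above that of an unsubstituted alkene was therefore expected, though the energetic ylide should keep it moderate. For the reaction energy, the forecaster reasoned that trading two pi bonds for two carbon-carbon sigma bonds would release a great deal of energy. It expected the quaternary carbon to pay a little of that back.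

What must be fixed before any number means something? Here the level is ωB97M-V/def2-TZVP//B3LYP-D3(BJ)/def2-SVP in the gas phase, energies are told in electronic energy and a barrier is measured from the separated molecules, save where something else is named.

The saddle point has a barrier of 3.1 kcal/mol above the separated molecules, in electronic energy at ωB97M-V/def2-TZVP//B3LYP-D3(BJ)/def2-SVP in the gas phase. Set against that value, the blind forecast of 12.0 kcal/mol for the barrier in electronic energy above the separated molecules at ωB97M-V/def2-TZVP//B3LYP-D3(BJ)/def2-SVP in the gas phase turned out 8.9 kcal/mol too high.

Is that bare figure the one to quote? Vibrations at their zero point are the first thing to check, and they give a barrier of 4.9 kcal/mol above the separated molecules, in electronic energy with zero-point energy at ωB97M-V/def2-TZVP//B3LYP-D3(BJ)/def2-SVP in the gas phase. Enthalpy is the next question, and here the step shows a barrier of 4.0 kcal/mol above the separated molecules, in enthalpy at ωB97M-V/def2-TZVP//B3LYP-D3(BJ)/def2-SVP in the gas phase.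

The free energy of activation is the free-energy gap between the transition state and the reactants, the quantity that enters a rate. The step has a barrier of 17.3 kcal/mol above the separated molecules, in free energy (harmonic, 1 atm) at ωB97M-V/def2-TZVP//B3LYP-D3(BJ)/def2-SVP in the gas phase.

How much depends on the treatment of the low modes? That question brings a barrier of 17.5 kcal/mol above the separated molecules, in free energy (low modes after Grimme, 1 atm) at ωB97M-V/def2-TZVP//B3LYP-D3(BJ)/def2-SVP in the gas phase.

And the standard state? The harmonic treatment yields a barrier of 15.4 kcal/mol above the separated molecules, in free energy (harmonic, 1 M) at ωB97M-V/def2-TZVP//B3LYP-D3(BJ)/def2-SVP in the gas phase. The low-mode treatment yields a barrier of 15.6 kcal/mol above the separated molecules, in free energy (low modes after Grimme, 1 M) at ωB97M-V/def2-TZVP//B3LYP-D3(BJ)/def2-SVP in the gas phase.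

Where does the step lead?

The path shows a -53.4 kcal/mol reaction energy between the minima at the two ends of the path, in electronic energy at B3LYP-D3(BJ)/def2-SVP in the gas phase.

The same path has a -63.5 kcal/mol reaction energy between the minima at the two ends of the path, in electronic energy at ωB97M-V/def2-TZVP//B3LYP-D3(BJ)/def2-SVP in the gas phase.

The two sides give a -71.5 kcal/mol reaction energy between the separate, relaxed molecules of the two sides, in electronic energy at ωB97M-V/def2-TZVP//B3LYP-D3(BJ)/def2-SVP in the gas phase.

The blind forecast of -55.0 kcal/mol for the reaction energy in electronic energy between the separate, relaxed molecules of the two sides at ωB97M-V/def2-TZVP//B3LYP-D3(BJ)/def2-SVP in the gas phase turned out 16.5 kcal/mol too high.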